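`CC(=O)c1ccc([C:6](=[O:10])[CH:9]=[C:3]=[O:2])cc1.CO[C:5]#[CH:8]`

Bonds to make: O10-C8 and C3-C5, in `CC(=O)c1ccc([C:6](=[O:10])[CH:9]=[C:3]=[O:2])cc1.CO[C:5]#[CH:8]>>CO[c:5]1[c:3](=[O:2])[cH:9][c:6](-c2ccc(C(C)=O)cc2)[o:10][cH:8]1`. No bond breaks outright as drawn.

As drawn, from left to right, this step is a [4+2] cycloaddition of an alpha-oxoketene with an alkyne to a 4H-pyran-4-one.

Notes on the alpha-oxoketene: the reacting chain runs O10, C6, C9, C3, O2. O10 is double-bonded to C6, C6 is singly bonded to C9, C9 is double-bonded to C3, and C3 is double-bonded to O2, so C3 is the central ketene carbon, bound to two atoms. C9 carries one hydrogen. C6 carries a benzene ring, and para to C6 on that ring sits an acetyl group, whose atoms have no part in the bonds that change as drawn.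

The partner is a terminal alkyne with C8 and C5 joined by the triple bond. C5 carries a methoxy group through its oxygen, and C8 carries one hydrogen.

Which end goes where: O10 attaches to C8, the end with the hydrogen, and C3 attaches to C5, the end with the methoxy group. O10-C6 drops to a single bond. C9-C3 drops to a single bond. C6-C9 rises to a double bond. C8-C5 goes from a triple bond to a double bond.

New in the product is a ring of six atoms, with O10 as the ring oxygen. C3 is now a ring ketone carbon holding O2, C5 holds the methoxy group, C6 holds the aryl group, and C8 and C9 each hold their hydrogen.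

Geometries from B3LYP-D3(BJ)/def2-SVP; on them electronic energies in the gas phase, barriers from the separated molecules. The barrier of this step: 22.7 kcal/mol at B3LYP/def2-SVP; 17.1 kcal/mol at B3LYP-D3(BJ)/def2-SVP; the move, -5.6 kcal/mol. Its class, 127 steps computed alike, has a median of -6.0 kcal/mol for that change, with eight of ten from -6.9 kcal/mol to -5.2 kcal/mol: this step lies inside that span. A next step of this class computed alike: its barrier at B3LYP/def2-SVP plus the class's median, give or take 0.9 kcal/mol, is what to expect at B3LYP-D3(BJ)/def2-SVP: it held in eight of ten or more of these steps. This step's own sum, 16.7 kcal/mol, misses its barrier at B3LYP-D3(BJ)/def2-SVP by 0.4 kcal/mol: within the allowance; with nothing added the two barriers lie 5.6 kcal/mol apart; this step is itself among the 127 steps counted. With the geometries unchanged, a better level, ωB97M-V/def2-TZVP, gives this step a barrier of 25.2 kcal/mol.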